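`C/[N+:6]([CH2-:7])=[CH:1]\C#N.C1CC1[CH:4]=[CH2:8]`

What sits on the reacting atoms? Every member starts from the same partner, `[CH2-:7]/[N+:6](C)=[CH:1]/C#N`. In that molecule C1 carries the cyano group and is double-bonded to N6. N6 carries a methyl group and a formal positive charge. C7, the methylene carbon on N6, carries a formal negative charge. The other partner is a monosubstituted alkene: a terminal methylene carbon, C8, is double-bonded to C4, and C4 holds the one group that varies from member to member.

Which bonds change? In every member C1-C4 forms and C7-C8 forms, and the double bonds C4-C8 and C1-N6 drop to single bonds. N6, C7, C8, C4 and C1 then make up one ring. C1 keeps its cyano group and C4 keeps its varied group, so the two groups end up on neighbouring ring atoms. The cyclopropyl member carries the labels for all: `C/[N+:6]([CH2-:7])=[CH:1]\C#N.C1CC1[CH:4]=[CH2:8]>>C[N:6]1[CH2:7][CH2:8][C@H:4](C2CC2)[C@@H:1]1C#N`.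

What differs, and where does it sit? The varied group is bonded straight to C4, an atom of a forming bond. Sorted by the atom that links the group to C4, the twelve members fall into four sets. A carbonyl carbon makes the link in the carbamoyl, dimethylcarbamoyl, methoxycarbonyl and trifluoroacetyl members; the alkene of the methoxycarbonyl member is `[CH2:8]=[CH:4]C(=O)OC`. That carbonyl carbon also bears a nitrogen in the two carbamoyl members, an oxygen in the methoxycarbonyl member and a trifluoromethyl group in the trifluoroacetyl member. A nitrogen makes the link in the nitro member, whose alkene is `[CH2:8]=[CH:4][N+](=O)[O-]`. An oxygen makes it in the acetoxy and methoxy members, with the alkenes `[CH2:8]=[CH:4]OC(C)=O` and `[CH2:8]=[CH:4]OC`. A saturated carbon makes it in the remaining five: methyl, cyclopropyl, cyanomethyl, trifluoromethyl and pentafluoroethyl. In the cyclopropyl member that carbon belongs to a ring of three atoms. In the cyanomethyl member it is a methylene carbon that stands between C4 and a cyano group. In the trifluoromethyl and pentafluoroethyl members it bears fluorine atoms.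

What would one expect from these structures? The forecaster reasoned that the group on C4 would govern the barrier through its electronic character. It thought that the partner with the cyano group would act mainly as the electron-rich side. It argued that electron-withdrawing groups on C4 would lower the barrier by pulling down the empty orbital of the alkene. The forecaster expected that the nitro group would give the lowest barrier as the strongest acceptor. The trifluoroacetyl ketone should come next, and the ester should stand just above it. The forecaster judged that the primary amide and the dimethylamide would be weaker acceptors, because the nitrogen lone pair would blunt the withdrawal. The trifluoromethyl and pentafluoroethyl groups should sit in the middle with inductive withdrawal alone, and the pentafluoroethyl group should stand slightly above the other. The cyanomethyl group would withdraw weakly through its saturated carbon, and the cyclopropyl group would help C4 through its bent bonds; both should stand slightly below the methyl group. The forecaster reasoned that the acetoxy and methoxy groups would act as donors that raise the empty orbital, and that the methoxy group would stand highest of all because the acyl group would dampen the acetoxy oxygen.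

How high do the twelve barriers stand? The level is ωB97M-V/def2-TZVP//B3LYP-D3(BJ)/def2-SVP in the gas phase and the energies are given in electronic energy, unless something else is named; a barrier is counted from the separated molecules. The members are compared by their endo transition states, and the exo ones are left out. The blind forecast that the barriers would rise in the order the nitro member, the trifluoroacetyl member, the methoxycarbonyl member, the carbamoyl member, the dimethylcarbamoyl member, the trifluoromethyl member, the pentafluoroethyl member, the cyanomethyl member, the cyclopropyl member, the methyl member, the acetoxy member and the methoxy member does not hold: in rising order of the barrier in electronic energy above the separated molecules at ωB97M-V/def2-TZVP//B3LYP-D3(BJ)/def2-SVP in the gas phase: the trifluoroacetyl member, -7.6 kcal/mol, and the dimethylcarbamoyl member, -7.4 kcal/mol, about the same; the methoxycarbonyl member, -5.8 kcal/mol, and the carbamoyl member, -5.7 kcal/mol, about the same; the nitro member, -4.4 kcal/mol; the pentafluoroethyl member, -0.9 kcal/mol, and the trifluoromethyl member, -0.1 kcal/mol, and the cyanomethyl member, 0.0 kcal/mol, about the same; the acetoxy member, 1.1 kcal/mol; the methyl member, 3.1 kcal/mol, and the cyclopropyl member, 3.5 kcal/mol, about the same; the methoxy member, 4.8 kcal/mol. In the calculation the whole series spans a range of 12.4 kcal/mol between the lowest and the highest value of the barrier in electronic energy above the separated molecules at ωB97M-V/def2-TZVP//B3LYP-D3(BJ)/def2-SVP in the gas phase in the series. Beside it stands a range of 13.6 kcal/mol between the lowest and the highest value of the barrier in electronic energy above the separated molecules at B3LYP-D3(BJ)/def2-SVP in the gas phase in the series.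

How far apart are the reacting carbons at the transition states? Among the groups linked through a carbonyl carbon, the optimised structures have C1-C4 at 2.81 Å and C7-C8 at 2.45 Å at the transition state of the trifluoroacetyl member, C1-C4 at 2.62 Å and C7-C8 at 2.29 Å at the transition state of the methoxycarbonyl member and C1-C4 at 2.60 Å and C7-C8 at 2.26 Å at the transition state of the dimethylcarbamoyl member. The carbamoyl group brings C1-C4 at 2.59 Å and C7-C8 at 2.28 Å at the transition state of the carbamoyl member, and the nitro group brings C1-C4 at 2.65 Å and C7-C8 at 2.36 Å at the transition state of the nitro member. The two oxygen links bring C1-C4 at 2.48 Å and C7-C8 at 2.29 Å at the transition state of the acetoxy member and C1-C4 at 2.56 Å and C7-C8 at 2.23 Å at the transition state of the methoxy member. The plain saturated links have C1-C4 at 2.49 Å and C7-C8 at 2.31 Å at the transition state of the methyl member, C1-C4 at 2.53 Å and C7-C8 at 2.29 Å at the transition state of the cyclopropyl member and C1-C4 at 2.49 Å and C7-C8 at 2.29 Å at the transition state of the cyanomethyl member. The fluorinated links have C1-C4 at 2.58 Å and C7-C8 at 2.34 Å at the transition state of the trifluoromethyl member and C1-C4 at 2.61 Å and C7-C8 at 2.34 Å at the transition state of the pentafluoroethyl member.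

Does the C1-C4 distance go along with the barrier?

Among the twelve members, in thirty-nine of the forty-six pairs that differ in both, the lower barrier in electronic energy above the separated molecules at ωB97M-V/def2-TZVP//B3LYP-D3(BJ)/def2-SVP in the gas phase goes with the longer C1-C4 distance at the transition state, in the other seven with the shorter; in fourteen further pairs the barrier differs though that distance does not.

And the C7-C8 distance at the transition state?

Among the twelve members, in twenty-seven of the thirty-seven pairs that differ in both, the lower barrier in electronic energy above the separated molecules at ωB97M-V/def2-TZVP//B3LYP-D3(BJ)/def2-SVP in the gas phase goes with the longer C7-C8 distance at the transition state, in the other ten with the shorter: the two do not go one way together; in twenty-three further pairs the barrier differs though that distance does not.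

The next question concerns bond orders. The bond orders are of Wiberg's kind, in the IAO basis, at B3LYP-D3(BJ)/def2-SVP. Where do the transition states lie on the path? The transition state is early in all twelve members. Among the carbonyl-linked groups, on average the two forming bonds stand at 5% of their change in bond order at the transition state of the trifluoroacetyl member; on average the two forming bonds stand at 21% of their change in bond order at the transition state of the methoxycarbonyl member; on average the two forming bonds stand at 23% of their change in bond order at the transition state of the dimethylcarbamoyl member. For the carbamoyl group, on average the two forming bonds stand at 23% of their change in bond order at the transition state of the carbamoyl member, and for the nitro group, on average the two forming bonds stand at 14% of their change in bond order at the transition state of the nitro member. With an oxygen on C4, on average the two forming bonds stand at 29% of their change in bond order at the transition state of the acetoxy member, and on average the two forming bonds stand at 30% of their change in bond order at the transition state of the methoxy member. With a plain saturated carbon on C4, on average the two forming bonds stand at 28% of their change in bond order at the transition state of the methyl member; on average the two forming bonds stand at 29% of their change in bond order at the transition state of the cyclopropyl member; on average the two forming bonds stand at 28% of their change in bond order at the transition state of the cyanomethyl member. With fluorine on that carbon, on average the two forming bonds stand at 23% of their change in bond order at the transition state of the trifluoromethyl member, and on average the two forming bonds stand at 20% of their change in bond order at the transition state of the pentafluoroethyl member.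

What of the two forming bonds in the trifluoroacetyl member? C7-C8 and C1-C4 are about equally far along at the transition state of the trifluoroacetyl member.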